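Notes for later, structures first. On the left, `FC(F)[C:3]#[N+:8][S-:7]` has a difluoromethyl group on C3, and its chain of C3, N8 and S7 ends in S7, which is drawn with a formal minus charge, while N8 carries the formal plus. In `C[C:1](C)=[CH:5]OC(F)(F)F`, two methyl groups sit on C1 and a trifluoromethoxy group sits on C5, the two ends of the double bond C1-C5. The whole step as drawn: `FC(F)[C:3]#[N+:8][S-:7].C[C:1](C)=[CH:5]OC(F)(F)F>>C[C:1]1(C)[C:3](C(F)F)=[N:8][S:7][C@@H:5]1OC(F)(F)F`. The step drawn here, read from left to right, is a 1,3-dipolar cycloaddition of a nitrile sulfide to an alkene.

Two new bonds appear on the product side. C3-C1 joins the carbon bearing the difluoromethyl group to the carbon bearing the two methyl groups, and S7-C5 joins the sulfur to the carbon bearing the trifluoromethoxy group. The opposite pairing, C3 to C5 and S7 to C1, is not what is drawn. No bond is drawn as broken outright: C1-C5 drops to a single bond, and C3-N8 goes from a triple bond to a double bond. The formal charges on N8 and S7 are gone on the product side. That side is one molecule, `C[C:1]1(C)[C:3](C(F)F)=[N:8][S:7][C@@H:5]1OC(F)(F)F`, a five-membered ring with one nitrogen and one sulfur among its atoms. The drawing gives C5 a defined configuration, whereas C1, with its two identical methyl groups, has none.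

Throughout this class two molecules become one; a single level serves throughout, B3LYP-D3(BJ)/def2-SVP in the gas phase, for geometries and harmonic frequencies too; the two reaction energies told here are taken between the separate, relaxed molecules of the two sides, as the product side's energy less the reactant side's; each species counts as an ideal gas at 1 atm, 298.15 K. For this step the calculation gives a reaction energy of -50.3 kcal/mol in electronic energy and of -30.9 kcal/mol in free energy: its correction is +19.4 kcal/mol. By itself the entropy term is +16.9 kcal/mol: of two molecules' translation and rotation only one molecule's is left in the product; zero-point energy and thermal enthalpy make up the other +2.5 kcal/mol of the correction. Over all 22,021 computed steps in which two molecules become one, whatever their class, none larger than 28 non-hydrogen atoms, the median correction is +18.1 kcal/mol, four in five from +16.1 kcal/mol to +19.7 kcal/mol; a step of an unknown class can go by this: add 18.1 kcal/mol to its electronic reaction energy, give or take 2.0 kcal/mol. That count is mostly of cycloadditions, though, and a whole class of any kind can lie outside its margin, often at about 15 kcal/mol. Within the class, over 792 counted steps, the correction has its median at +17.5 kcal/mol; +16.2 kcal/mol to +18.8 kcal/mol holds four of five; this step's own correction lies over that range. On a further step of the class the estimate of the reaction energy in free energy is its electronic reaction energy plus 17.5 kcal/mol, give or take 1.3 kcal/mol, that range's farthest reach from its median; a margin here is on the correction alone, not on the reaction energy's own accuracy. For this step the coarser estimate is -32.2 kcal/mol, the computed value -30.9 kcal/mol: 1.3 kcal/mol away, inside the coarser rule's margin of 2.0 kcal/mol. The class's rule, worked likewise: -50.3 kcal/mol plus 17.5 kcal/mol gives -32.8 kcal/mol, 1.9 kcal/mol from the computed -30.9 kcal/mol, outside the class's margin of 1.3 kcal/mol; of the two the rule by the count of molecules lands nearer. With the geometries unchanged, a better level, ωB97M-V/def2-TZVP, gives this step an electronic reaction energy of -59.0 kcal/mol.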